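Take `C=[C:8](C)[C:2](=O)[NH:9]C(N)O` and start at its nitrogen. On N9 sit three things: the hydrogen H9, the carbonyl carbon C2, and a carbon that carries an amino group, a hydroxyl group and a hydrogen. C2 is the carbon of an amide: it bears the carbonyl oxygen, N9 and C8. C8 is an alkene carbon: it carries a methyl group, is double-bonded to a methylene end, and has no hydrogen of its own. The step as drawn is `C=[C:8](C)[C:2](=O)[NH:9]C(N)O>>NC(O)[N:9]=[C:2]=O.C=[CH:8]C`. Its class: steps of two public data sets, computed anew, in which bonds between the same elements form, break and change their order in the same pattern.

One molecule goes in and two come out. H9 leaves N9 and ends up on C8: N9-H9 breaks and C8-H9 forms. C2-C8 breaks in the same step, and that cuts the alkene carbon loose from the carbonyl carbon. N9-C2 rises to a double bond. At the saddle point the reacting atoms H9, N9, C2 and C8 form a ring of four atoms. The groups around them stay where they are drawn: the carbon with the amino and hydroxyl groups stays on N9, the oxygen stays on C2, and the methyl group and the methylene end stay on C8. The products are the isocyanate `NC(O)[N:9]=[C:2]=O`, in which C2 now bears N9 and its oxygen and nothing else, and propene `C=[CH:8]C`, in which C8 bears the former H9 where C2 stood.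

Barriers from the minimum at the reactant end of the path, in electronic energy, in the gas phase, on geometries optimised at B3LYP-D3(BJ)/def2-SVP. The barrier of this step: 81.2 kcal/mol at M06-2X/def2-TZVP; 80.4 kcal/mol at ωB97M-V/def2-TZVP; the move, -0.8 kcal/mol. Among the 175 steps of its class computed alike the median move is -0.5 kcal/mol; between -2.0 kcal/mol and +0.7 kcal/mol lie eight of ten: this step lies inside that span. A small median move, -0.5 kcal/mol: what counts on a next step of this class computed alike is the allowance, 1.5 kcal/mol around the barrier at M06-2X/def2-TZVP with the median added: it held in eight of ten or more of these steps. On this step itself 81.2 kcal/mol with the median added gives 80.7 kcal/mol, 0.3 kcal/mol from the 80.4 kcal/mol at ωB97M-V/def2-TZVP: within that allowance; without the median added the miss is 0.8 kcal/mol; this step is one of the 175 steps counted.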